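`C=[CH:3][CH:2](N)[CH:7]=O`

What is the correction to the barrier of this step, and what margin do I keep on a further step of its kind?

Start with the ring of four atoms at the saddle point, C2, C3, H3 and C7, in which the bonds change, and with the step as drawn: `C=[CH:3][CH:2](N)[CH:7]=O>>C=[C:3]=[CH:2]N.O=[CH2:7]`. The steps classed with this one are steps that start from one molecule, taken from two public data sets and computed anew; they share one pattern of bonds with it: a carbon-hydrogen bond forms, a carbon-carbon bond breaks, a carbon-hydrogen bond breaks and a carbon-carbon single bond becomes a double bond. The class takes in which changing bonds share an atom and leaves out all else in a structure; in size the members go up to 10 non-hydrogen atoms.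

The reactant is a single open-chain aldehyde of four carbons. Its aldehyde carbon, C7, bears the carbonyl oxygen and one hydrogen and is joined to C2. C2 bears an amino group and one hydrogen and is joined in turn to C3. C3 holds H3 and carries a double bond to a terminal methylene carbon. In the step, C3-H3 breaks and C7-H3 forms. C2-C7 breaks, which cuts the chain into two molecules. C2-C3 rises to a double bond. One product is an allene: C3 now stands between two double bonds and bears no hydrogen, and C2 bears the amino group and one hydrogen. The other product is formaldehyde, in which C7 bears the oxygen and two hydrogens, the former H3 among them.

The two barriers told here count from the minimum at the reactant end of the path; in this class one molecule passes through the saddle point; all at B3LYP-D3(BJ)/def2-SVP in the gas phase, the geometries and harmonic frequencies too. No vibration is ever at rest; what all of them keep at absolute zero is the zero-point energy, and its change enters the barrier. In electronic energy the barrier is 85.4 kcal/mol, with zero-point energy 81.6 kcal/mol: this step's correction comes to -3.8 kcal/mol. Counted over 270 of the class's steps, the correction has a median of -3.7 kcal/mol; the middle four fifths reach from -5.7 kcal/mol to -2.9 kcal/mol; the step told here lies inside that range. With only the electronic barrier of a further step in hand: take off 3.7 kcal/mol, keep 2.0 kcal/mol as margin; at least four of five counted steps lay inside. Tried on this step: 85.4 kcal/mol with 3.7 kcal/mol taken off comes to 81.7 kcal/mol; the calculation gives 81.6 kcal/mol: 0.1 kcal/mol off, inside the margin.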